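Look at the groups on and next to the reacting atoms in `CC(C)(C)O[C:1]1=[C:5](Cl)[CH2:8][S:7](=O)(=O)[CH2:4]1>>CC(C)(C)O[C:1]([C:5](Cl)=[CH2:8])=[CH2:4].O=[S:7]=O`. C1 carries the tert-butoxy group through its oxygen, and C5 carries the chlorine. Those two carbons share the double bond of the ring. Then come C4 and C8, two methylene carbons: C4 stands beside C1, the carbon with the tert-butoxy group, and C8 stands beside C5, the carbon with the chlorine. Both methylene carbons are bonded to S7, and S7 carries two oxygens. Walk round the ring and count: C1, C5, C8, S7, C4, five atoms.

What leaves? Compare the two sides of the arrow. S7 goes off with both its oxygens as sulfur dioxide, `O=S=O`, and the four ring carbons stay behind as the open chain `C=C(Cl)C(=C)OC(C)(C)C`, a diene.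

Which bonds have to change for that? C8-S7 breaks, and C4-S7 breaks. Those are the two bonds that break, and the step makes no link between atoms that were unconnected in the ring. The rest happens within the carbon skeleton. C8-C5 rises to a double bond. C1-C4 rises to a double bond. C5-C1 drops to a single bond.

Where do the groups end up? The tert-butoxy group stays on C1 and the chlorine stays on C5, and these are now the two inner carbons of the diene. C4 and C8 become its two methylene ends. The carbon-chlorine bond and the bonds of the tert-butoxy group are the same on both sides of the arrow.

How high is the barrier to this loss of sulfur dioxide?

Energies are electronic, at B3LYP-D3(BJ)/def2-SVP; the barrier is counted from the minimum at the reactant end of the path; each number in a solvent rests on single points at the gas-phase geometries and is set against the gas phase; 0.5 kcal/mol or less counts as about the same. For the extrusion from the ring, the calculation finds a barrier of 21.2 kcal/mol in the gas phase. In acetonitrile the conductor-like model lowers the barrier by 0.4 kcal/mol and SMD lowers it by 0.5 kcal/mol: both count as about the same as in the gas phase. In toluene the conductor-like model lowers the barrier by 0.1 kcal/mol and SMD lowers it by 0.2 kcal/mol: both count as about the same as in the gas phase. Between the two solvents in the conductor-like model the barrier differs by 0.3 kcal/mol, which counts as about the same. The charges are IAO charges. The labelled atoms are the five ring atoms as drawn, C1, C5, C8, C4 and S7, and at them C8-S7 and C4-S7 break, C8-C5 and C1-C4 each rise to a double bond, and C5-C1 drops to a single bond. The labelled atoms bear 0.54 e less charge, whatever its sign, at the transition state than at the reactant end of the path. Take 100 steps computed alike whose labelled atoms bear over 0.10 e less charge, signs aside, at the transition state: acetonitrile in the conductor-like model lowers the barrier in 31 of them, leaves it about the same in 36 and raises it in 33; this step is among the 36 with about the same barrier; in SMD acetonitrile leaves this step's barrier about the same. This step's gas-phase barrier is better taken from ωB97M-V/def2-TZVP, which on the same geometries gives 35.0 kcal/mol.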